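Which bonds have to be made and broken in `CN(C)C(=O)[C:8]1([N+:7](=[O:3])[O-:9])CCC[CH2:1]1>>CN(C)C(=O)[C:8]1=[CH:1]CCC1.[N:7](=[O:3])[OH:9]`, and how large is the barrier of this step? As drawn, from left to right, this step is a five-centre loss of nitrous acid from a nitroalkane. H1-O9 has to be made, and H1-C1 and C8-N7 have to be broken. The reactant `CN(C)C(=O)[C:8]1([N+:7](=[O:3])[O-:9])CCC[CH2:1]1` is a cyclopentane, with five carbons in its ring and two groups on one of them. That ring carbon, C8, is quaternary: it bears the nitro group through N7 and the dimethylamide group through the carbonyl carbon, and its other two bonds lie in the ring. One of these joins it to C1, a ring methylene that carries H1 and a second hydrogen. In the nitro group, N7 has a formal positive charge and a double bond to O3, while O9 has a single bond to N7 and a formal negative charge. The atom that receives H1 is O9, two bonds away from C8. C1-C8 rises to a double bond, and this new double bond marks the cyclopentene `CN(C)C(=O)[C:8]1=[CH:1]CCC1`, in which C1 bears one hydrogen and C8 bears no nitrogen. The second product, `[O:3]=[N:7][OH:9]`, is nitrous acid, with the former H1 on O9 and no formal charge on N7 or O9. Geometries from B3LYP-D3(BJ)/def2-SVP; on them electronic energies in the gas phase, barriers from the reactant at its lowest located minimum. 41.7 kcal/mol at B3LYP-D3(BJ)/def2-SVP, 39.6 kcal/mol at B3LYP-D3(BJ)/def2-TZVP: this step's barrier moves by -2.1 kcal/mol between the two. In its class 94 steps are computed alike, median move -1.6 kcal/mol; eight of ten are found in the span from -2.5 kcal/mol to -0.7 kcal/mol: this step lies inside that span. The B3LYP-D3(BJ)/def2-TZVP barrier of a next step computed alike is estimated from its B3LYP-D3(BJ)/def2-SVP barrier by adding the class's median, and 0.9 kcal/mol is the allowance: for eight of ten or more of the counted steps the allowance was enough. If nothing is added, this step's barrier at B3LYP-D3(BJ)/def2-SVP is 2.1 kcal/mol off the one at B3LYP-D3(BJ)/def2-TZVP; after the median is added the sum, 40.1 kcal/mol, stands 0.5 kcal/mol away, within the allowance. This step does not belong to the 94 steps counted.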